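`CC[N+:6](=[CH2:2])[O-:8].Clc1cccc([C:3]#[N:7])c1`

An ethyl group on N6 and a meta-chlorophenyl ring on C3 are the only carbon substituents at the reacting atoms of this reaction: `CC[N+:6](=[CH2:2])[O-:8].Clc1cccc([C:3]#[N:7])c1>>CC[N:6]1[CH2:2][N:7]=[C:3](c2cccc(Cl)c2)[O:8]1`. The step drawn here, read from left to right, is a 1,3-dipolar cycloaddition of a nitrone to a nitrile.

In the nitrone, the reacting chain runs C2, N6, O8. C2 is an unsubstituted methylene end: it bears two hydrogens and is drawn with a double bond to N6. N6 stands in the middle of the chain and bears the ethyl group, whose carbons are unlabelled and take no part in the bond changes. N6 carries a positive formal charge. O8, the terminal atom, carries a negative formal charge and has no other substituent. The two charges sit on adjacent atoms, and the molecule as a whole is neutral.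

In the nitrile, the reacting pair is C3 and N7, joined by a triple bond. N7 is terminal and bears nothing else. C3 is attached directly to the benzene ring. The chlorine stands on a ring carbon meta to that point of attachment and is bonded to no reacting atom.

Two bonds form in the step, each joining an end of the nitrone to an end of the nitrile: C2-N7 links the methylene carbon to the nitrile nitrogen, and O8-C3 links the oxygen to the nitrile carbon. C2-N6 drops to a single bond. N7-C3 drops to a double bond. N6-O8 is drawn as a single bond on both sides of the arrow. No bond breaks as drawn, and every atom of both reactants stands in the product.

What is new in the product is a ring through N6, C2, N7, C3 and O8. N6 now carries the ethyl group and no formal charge, O8 is uncharged between N6 and C3, C2 is a methylene group between two nitrogens, and C3 bears the meta-chlorophenyl ring and a double bond to N7.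

In this class two molecules meet at the saddle point; level, geometries and harmonic frequencies: B3LYP-D3(BJ)/def2-SVP; ideal gases, 298.15 K, 1 atm each; barriers count from the separated molecules. The Gibbs free energy of activation is the electronic barrier plus the changes in zero-point energy and thermal enthalpy, plus the entropy term, which is minus the temperature times the change in entropy. In electronic energy 7.4 kcal/mol, in free energy 21.9 kcal/mol: this reaction's correction comes to +14.5 kcal/mol. The entropy term alone comes to +13.4 kcal/mol: at the saddle point two molecules move as one unit, and free motion has turned into vibration. Over 49 counted reactions of the class: a median of +14.1 kcal/mol, +13.5 kcal/mol to +14.8 kcal/mol for four in five; here it lies inside that range. Among these reactions a correction of +14.1 kcal/mol brought the electronic barrier to the one in free energy, within a margin of 0.7 kcal/mol, in at least four cases in five. 7.4 kcal/mol plus 14.1 kcal/mol makes 21.5 kcal/mol; computed: 21.9 kcal/mol; the gap, 0.4 kcal/mol, lies inside the margin.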